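Trust the drawing only for what it plainly shows. The step as drawn is `O=[C:9]1[CH:4]=[C:3](F)[CH2:8]1>>O=[C:9]=[CH:4][C:3](F)=[CH2:8]`. The molecule on the left holds a four-membered ring. C9 carries the carbonyl oxygen. Its two ring neighbours are C4, which bears one hydrogen, and C8, a methylene carbon. C3 carries the fluorine, is bonded to C8, and is joined to C4 by the double bond of the ring. So the fluorine-bearing carbon and the carbonyl carbon share the neighbours C4 and C8.

What must change can be read off as well. C9-C8 breaks, and the ring is gone on the right. C9-C4 rises to a double bond, so that C9 ends up with double bonds to the oxygen and to C4. C3-C8 rises to a double bond as well, which gives a methylene end on the carbon that keeps the fluorine. C4-C3 drops to a single bond. The drawing gives the two ends; the road between them has to come from the calculation, and each claim about it deserves a check.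

What kind of step is this, then? The step drawn here, read from left to right, is an electrocyclic ring opening of a cyclobutenone to a vinylketene. The path has a single stage. One convention for the bonds: the bond orders are of Wiberg's kind, in the IAO basis. And one for the heights: unless something else is named, an energy here is an electronic energy at B3LYP-D3(BJ)/def2-SVP in the gas phase and a barrier is counted from the minimum at the reactant end of the path.

Now test C9-C8. What do the bond and the energy look like at the opening of the stretch in which the bonds change? Once 3% of the stretch of the path in which the bonds change lies behind, the electronic energy at B3LYP-D3(BJ)/def2-SVP in the gas phase has come to 6.0 kcal/mol above the minimum at the reactant end of the path; C9-C8 measures 1.68 Å (bond order 0.85). C9-C8 is the bond to keep watching. At what point is it half changed? C9-C8 is half changed at 50% of the stretch of the path in which the bonds change.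

Where does the transition state lie? The transition state is reached at 55% of that stretch. And how far has the bond change come there? Judged by how far the bond change has come at the transition state, 56% (under 40% early, over 60% late), the transition state is central; the per cent of the stretch says where it lies on the way, which is another measure. How high does the path go to pull C9 and C8 that far apart? The calculation puts the climb at a 21.9 kcal/mol barrier in electronic energy above the minimum at the reactant end of the path at B3LYP-D3(BJ)/def2-SVP in the gas phase. Beside it stands a 24.6 kcal/mol barrier in electronic energy above the minimum at the reactant end of the path at ωB97M-V/def2-TZVP//B3LYP-D3(BJ)/def2-SVP in the gas phase.

What is left of C9-C8 on the far side of the transition state? Once 73% of the stretch of the path in which the bonds change lies behind, the electronic energy at B3LYP-D3(BJ)/def2-SVP in the gas phase has come to 18.5 kcal/mol above the minimum at the reactant end of the path; C9-C8 measures 2.27 Å (bond order 0.25). From the point at 73% of that stretch the energy has 21.4 kcal/mol yet to fall to the minimum at the product end of the path. The step has a reaction energy that comes to -2.9 kcal/mol in electronic energy between the minima at the two ends of the path at B3LYP-D3(BJ)/def2-SVP in the gas phase.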